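Start with what sits on the reacting atoms in this reaction: `C[c:4]1[n:9][n:10][cH:3][n:6][n:11]1.COB(OC)/[CH:1]=[CH:5]/C>>COB(OC)[C@@H:1]1[C@:4]2(C)[N:9]=[N:10][C@@H:3]([N:6]=[N:11]2)[C@H:5]1C`. On the left you have two molecules, the azine `C[c:4]1[n:9][n:10][cH:3][n:6][n:11]1` and the alkene `C/[CH:5]=[CH:1]/B(OC)OC`. What does the azine carry? Its ring has six atoms, two carbons and four nitrogens. C4 bears a methyl group and C3 bears a hydrogen, and each of these two carbons has two ring nitrogens as neighbours: N9 and N11 beside C4, N10 and N6 beside C3. And the alkene? C1 bears a hydrogen and a boron atom, and that boron carries two methoxy groups. C5 bears a hydrogen and a methyl group.

The step drawn here, read from left to right, is a Diels-Alder reaction of an azine with an alkene.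

Which bonds form? Two of them, C4-C1 and C3-C5. Read the pairing off the labels: the ring carbon with the methyl group, C4, is joined to the alkene carbon with the boron, C1, and the ring carbon with the hydrogen, C3, is joined to the alkene carbon with the methyl group, C5. What becomes of the bonds around them? C1-C5 drops to a single bond. In the azine ring, C4-N9, C4-N11, N10-C3 and N6-C3 each drop to a single bond, while N9-N10 and N11-N6 each rise to a double bond.

Now look at the product, `COB(OC)[C@H:1]1[C@H:5](C)[C@H:3]2[N:10]=[N:9][C@:4]1(C)[N:11]=[N:6]2`. Every atom of the two molecules is still there. How are they connected? C4 and C3 are linked by three bridges of two atoms each: N9 and N10, N11 and N6, C1 and C5. Any two of these bridges, with C4 and C3, make up a ring of six atoms. Walk along the four carbons that now stand in a row: C4, C1, C5, C3. C4 bears its methyl group and has two nitrogens as neighbours, C1 bears the boron with its two methoxy groups, C5 bears its methyl group, and C3 bears its hydrogen and has two nitrogens as neighbours. How far have the two new bonds come at the saddle point of this step, and where does that stand among steps of its kind?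

How far a bond has come means the share that it has made of its change in Wiberg bond order between the path's two ends; energies are electronic, at B3LYP-D3(BJ)/def2-SVP, in the gas phase, counted from the complex of the two partners. This step's barrier is 18.2 kcal/mol and its reaction energy -9.2 kcal/mol. The saddle point has C4-C1 at 2.18 Å (bond order 0.36) and C3-C5 at 2.09 Å (bond order 0.40). On the mean the two forming bonds have come 41% of their way at the saddle point; the 422 steps of its class computed alike show a median of 42%, eight of ten between 39% and 45%: this step lies inside that span. Of these steps the half with a reaction energy of -5.7 kcal/mol or under has its saddle points at a median of 41%, the other half at 44%: in this class the bonds have come less far at the saddle points of the more downhill steps; this step is of the more downhill half. Three classes computed alike, in the order of their median reaction energies, each with that median and with the median of how far the bonds have come at its saddle points: an epoxidation of an alkene by a peracid (the Prilezhaev reaction), 179 steps: -53.6 kcal/mol, 27%; a hetero-Diels-Alder reaction of a heterodiene with an alkene, 153 steps: -28.7 kcal/mol, 36%; this step's class, 422 steps: -5.7 kcal/mol, 42%. A next step of this step's class has 3 points to allow for around the class's median: eight of ten or more of its steps keep within that; less far the more downhill that next step is. On the same geometries the more reliable ωB97M-V/def2-TZVP gives this step a reaction energy of -15.4 kcal/mol. At ωB97M-V/def2-TZVP the median reaction energy for this step's class would be about -12 kcal/mol in place of -5.7 kcal/mol.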